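Study notes, one step, written for later me. The reaction as drawn: `CC[C:8](=[O:7])/[C:1](C(=O)C(F)(F)F)=[C:4](/C)[O:5][C:2](C)=O>>CC/[C:8]([O:7][C:2](C)=O)=[C:1](\C(=O)C(F)(F)F)[C:4](C)=[O:5]`.

On seeing these structures the forecaster pictured C2 passing from O5 to O7 in one exchange of its two carbon-oxygen bonds, and it reasoned that the double bonds of the carbon chain would shift in step.

Reading the drawing myself: on the left, the acetyl group sits on O5, and O5 is attached to C4, which also carries a methyl group. C4 is doubly bonded to C1. C1 carries the trifluoroacetyl group and C8, and C8 is a ketone carbon with an ethyl group and with O7 as its carbonyl oxygen. On the right, the acetyl group sits on O7, C8 is doubly bonded to C1, and C4 has become a ketone carbon with O5 as its oxygen. The trifluoroacetyl group stays on C1. So O7-C2 forms and O5-C2 breaks, C1-C4 drops to a single bond, C8-C1 rises to a double bond, C4-O5 rises to a double bond and O7-C8 drops to a single bond.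

The step drawn here, read from left to right, is a 1,5-shift of an acyl group between the two oxygens of an enol ester of a 1,3-dicarbonyl compound.

Back to the forecaster. It reasoned that reactant and product were both enol esters of the same dicarbonyl frame. That should make the step close to thermoneutral. The forecaster argued that O7 would attack the ester carbon only weakly with no catalyst present, and that this should set the height of the barrier. The trifluoroacetyl group on C1 was expected to damp the push of O7 toward C2 by pulling electron density out of the central carbon. It was also expected to stabilise the negative character spreading over O5, C4, C1, C8 and O7, so the forecaster judged its net effect on the barrier to be modest. The forecaster inferred a barrier height from these arguments.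

Near-thermoneutrality should then put the transition state roughly midway. The forecaster reasoned that both bonds at C2 would be stretched and close to equal in length. It expected O7-C2 to be slightly the longer of the two because the attacking oxygen would be a ketone oxygen rather than an enol oxygen. The forecaster concluded that the transition state would be central.

Now the calculation. What follows is electronic energy at B3LYP-D3(BJ)/def2-TZVP on geometries from B3LYP-D3(BJ)/def2-SVP in the gas phase wherever nothing else is named, with each barrier counted from the minimum at the reactant end of the path. The saddle point between the two ends has a single imaginary frequency of 321i cm-1.

How high is the step? The calculation gives a barrier in electronic energy above the minimum at the reactant end of the path at B3LYP-D3(BJ)/def2-TZVP//B3LYP-D3(BJ)/def2-SVP in the gas phase that comes to 10.0 kcal/mol. The blind forecast of 22.0 kcal/mol for the barrier in electronic energy above the minimum at the reactant end of the path at B3LYP-D3(BJ)/def2-TZVP//B3LYP-D3(BJ)/def2-SVP in the gas phase came out 12.0 kcal/mol too high. The overall step comes with a reaction energy of 1.3 kcal/mol in electronic energy between the minima at the two ends of the path at B3LYP-D3(BJ)/def2-TZVP//B3LYP-D3(BJ)/def2-SVP in the gas phase.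

Then the bonds at C2, one at a time. For the new bond, the calculation has O7-C2 measuring 1.40 Å at the product end of the path and O7-C2 measuring 1.74 Å at the transition state. The forecast of 1.98 Å for O7-C2 came out 0.24 Å too long. For the bond that goes, the optimised structures show O5-C2 measuring 1.40 Å at the reactant end of the path and O5-C2 measuring 1.77 Å at the transition state. The forecast of 1.90 Å for O5-C2 came out 0.13 Å too long, which counts as a hit. O7-C2 at the transition state, 1.74 Å, and O5-C2, 1.77 Å, are about the same.

Next, electron bookkeeping. Here the bond orders are of Wiberg's kind, in the IAO basis and the charges are IAO charges, at B3LYP-D3(BJ)/def2-SVP. The two bonds at C2 come out as O7-C2 with a bond order of 0.46 at the transition state and O5-C2 with a bond order of 0.43. Along the carbon chain the calculation finds C8-C1 with a bond order of 1.25 and C1-C4 with a bond order of 1.26. The two remaining carbon-oxygen bonds stand at C4-O5 with a bond order of 1.47 and O7-C8 with a bond order of 1.45.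

On the ketone oxygen the calculation sets a charge of -0.42 e on O7 at the reactant end of the path beside a charge of -0.37 e on O7 at the transition state. The enol oxygen carries a charge of -0.32 e on O5 at the reactant end of the path and a charge of -0.37 e on O5 at the transition state. For the acetyl carbon the pair is a charge of 0.55 e on C2 at the reactant end of the path and a charge of 0.55 e on C2 at the transition state.

The imaginary mode is worth a look too. Of the stretching of the two forming and breaking bonds in the imaginary mode, O7-C2 makes up 49%, and of the stretching of the two forming and breaking bonds in the imaginary mode, O5-C2 makes up 51%.

How far have the bonds come? O7-C2 has covered 48% of the way to its product bond order at the transition state, and O5-C2 has covered 55% of the way to its product bond order. The two forming and breaking bonds have made 51% of their change in bond order on average. The blind forecast that the transition state would be central holds: the transition state is central.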